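In the step `O=C(C(F)(F)F)[C:8]1=[CH:9][C:5](=O)[C@H:4]1Cl>>O=C(C(F)(F)F)/[C:8]([CH:9]=[C:5]=O)=[CH:4]/Cl`, one bond has to be broken, C5-C4, and no bond has to be made between atoms that are unbonded on the left. The rest of the change lies among atoms that stay joined: C8-C4 rises to a double bond, C5-C9 rises to a double bond, and C9-C8 drops to a single bond.

The step drawn here, read from left to right, is an electrocyclic ring opening of a cyclobutenone to a vinylketene.

The left-hand structure is a four-membered ring with a ketone carbonyl in it. Going round that ring by labels, C4 carries the chlorine and one hydrogen, C5 carries the carbonyl oxygen, C9 carries one hydrogen, and C8 carries the trifluoroacetyl group. C4 is joined to both C5 and C8, so the carbon that bears the chlorine parts from one ring neighbour and keeps the other. On the right, an open chain runs from C4 through C8 and C9 to C5, and C5 stands doubly bonded to both C9 and its oxygen. C4 is drawn as a stereocentre on the left; on the right, the C8-C4 double bond is drawn with a defined geometry.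

The drawing leaves several matters open. Do the changes run through one stage or through several? How far has C5-C4 gone at the top of the climb, and what is left of it close to the end of the stretch in which the bonds change? Where on that stretch does the transition state lie, and how high is it? What separates the two ends of the path in energy?

Two conventions apply to the account of the path. What follows is electronic energy at B3LYP-D3(BJ)/def2-SVP in the gas phase wherever nothing else is named, with each barrier counted from the minimum at the reactant end of the path. Bond orders are Wiberg bond orders in the IAO basis.

On the number of stages, along the path the bonds change in one stage. The bond to watch is C5-C4, the one bond that breaks. At what point of the stretch has it reached the middle of its change? C5-C4 reaches half of its change at 47% of the stretch of the path in which the bonds change.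

The atoms to look at next are C5 and C4, the pair whose bond is on its way to breaking. 51% into the stretch of the path in which the bonds change, the electronic energy at B3LYP-D3(BJ)/def2-SVP in the gas phase stands at 30.0 kcal/mol above the minimum at the reactant end of the path; C5-C4 is 2.10 Å long (bond order 0.44).

The place of the saddle point on the stretch comes next: the transition state comes at 53% of the stretch of the path in which the bonds change. Judged by how far the bond changes have come, the transition state is central. For the height of the climb, the calculation gives a barrier in electronic energy above the minimum at the reactant end of the path at B3LYP-D3(BJ)/def2-SVP in the gas phase that comes to 30.0 kcal/mol. Beside it stands a barrier in electronic energy above the minimum at the reactant end of the path at ωB97M-V/def2-TZVP//B3LYP-D3(BJ)/def2-SVP in the gas phase that comes to 33.3 kcal/mol.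

Past the top, C5 and C4 are the pair to look at once more. 99% into the stretch of the path in which the bonds change, the electronic energy at B3LYP-D3(BJ)/def2-SVP in the gas phase stands at 15.0 kcal/mol above the minimum at the reactant end of the path; C5-C4 is 2.52 Å long (bond order 0.10). The point at 99% of that stretch is not the path's end: its energy stands 28.3 kcal/mol above the minimum at the product end of the path. The step comes with a reaction energy of -13.3 kcal/mol in electronic energy between the minima at the two ends of the path at B3LYP-D3(BJ)/def2-SVP in the gas phase.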